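Notes to self on the methyl shift in `C[c:1]1[cH:5][n:4]([CH3:7])[cH:2][n:6]1`. Start with what is drawn. The reactant is a five-membered ring holding two nitrogens, N4 and N6. N4 carries the methyl carbon C7 and sits between the ring carbons C2 and C5, each of which bears a hydrogen. C1 carries the other methyl group, which takes no part, and is bonded to C5 on one side and N6 on the other. With labels the whole step is `C[c:1]1[n:6][cH:2][n:4]([CH3:7])[cH:5]1>>C[C:1]1=[N:6][CH:2]=[N:4][C@@H:5]1[CH3:7]`.

The bond changes as drawn: C7-N4 breaks and C7-C5 forms, so the methyl group moves from the nitrogen to the ring atom next door. In the product `C[C:1]1=[N:6][CH:2]=[N:4][C@@H:5]1[CH3:7]` C5 has four single bonds and is a stereocentre. Around the ring, N4-C2 rises to a double bond and N6-C1 rises to a double bond, while C1-C5 drops to a single bond and C2-N6 drops to a single bond.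

What would one expect from the structures alone? The forecaster reasoned that the ring gives up its cyclic stabilisation and that nothing in the product pays this back. It reasoned that so costly a step should put the transition state close to the product side. The forecaster argued that a saturated carbon could not hold two partial bonds well, so the barrier should be very high. On the sequence, the forecaster thought that stretching the bond to nitrogen would cost less at the start than pushing the methyl carbon toward a still flat C5. The new carbon-carbon bond was expected to count only once C5 had begun to leave the plane. The forecaster pictured all of this as a single passage over one transition state, and it expected no intermediate.

Now the calculation, followed from the reactant end. Conventions once: the level is B3LYP-D3(BJ)/def2-SVP in the gas phase and the energies are given in electronic energy, unless something else is named; a barrier is counted from the minimum at the reactant end of the path. Also, the bond orders are of Wiberg's kind, in the IAO basis.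

The thing to watch is the position of C7 between its two partners. At the start of the stretch, 4% into the stretch of the path in which the bonds change, the electronic energy at B3LYP-D3(BJ)/def2-SVP in the gas phase stands at 37.9 kcal/mol above the minimum at the reactant end of the path; C7-C5 is 2.19 Å long (bond order 0.04), C7-N4 is 1.55 Å long (0.92).

Next, look at the same two distances at the top of the profile. There, 52% into that stretch the energy stands at 69.3 kcal/mol; C7-C5 is 1.97 Å long (bond order 0.44), C7-N4 is 1.91 Å long (0.46). As for the location of the saddle point, the transition state lies at 52% of the stretch of the path in which the bonds change. The blind forecast that the transition state would be late does not hold: judged by how far the bond changes have come, the transition state is central.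

How high is the climb? The path tops out at a barrier of 69.3 kcal/mol in electronic energy above the minimum at the reactant end of the path at B3LYP-D3(BJ)/def2-SVP in the gas phase. A single-point energy on the same geometries yields a barrier of 65.9 kcal/mol in electronic energy above the minimum at the reactant end of the path at ωB97M-V/def2-TZVP//B3LYP-D3(BJ)/def2-SVP in the gas phase. On the height, the blind forecast of 68.0 kcal/mol for the barrier in electronic energy above the minimum at the reactant end of the path at B3LYP-D3(BJ)/def2-SVP in the gas phase came out 1.3 kcal/mol too low, which counts as a hit.

Do the two bonds to C7 change one by one? For the breaking bond, C7-N4 is half changed at 49% of the stretch of the path in which the bonds change. For the forming bond, C7-C5 is half changed at 55% of that stretch. Concerning the sequence, the blind forecast that C7-N4 would change before C7-C5 along the path has the numbers leaning in its favour: they put C7-N4 ahead, though not by enough on every measure for a firm call.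

Last question, the shape of the profile: the forecast that the path would run in one stage holds: the path runs in one stage.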